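`O=C[C@H:3]1[CH2:5][C:9](c2ccccc2)=[N:1]1`

Start with the bonds that have to change, C5-C3, C5-C9, N1-C3 and C9-N1, and read them off the reaction as drawn: `O=C[C@H:3]1[CH2:5][C:9](c2ccccc2)=[N:1]1>>O=C/[CH:3]=[N:1]/[C:9](c1ccccc1)=[CH2:5]`. As drawn, from left to right, this step is a four-electron ring opening of a 1-azetine.

What are you looking at on the left? The reactant, `O=C[C@H:3]1[CH2:5][C:9](c2ccccc2)=[N:1]1`, carries a four-membered ring of three carbons and one nitrogen. Walk round it with me: C3 is bonded to C5, C5 is bonded to C9, C9 is joined to N1 by a double bond, and N1 is bonded back to C3.

And on the right? The product, `[CH2:5]=[C:9](/[N:1]=[CH:3]/C=O)c1ccccc1`, is an open chain. Follow it along the same atoms: C3 is joined to N1 by a double bond, N1 is bonded to C9 by a single bond, and C9 is joined to C5 by a double bond.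

Now take the bonds one at a time. C5-C3 breaks, and C5 and C3 are no longer directly bonded in the product. C9-N1 drops to a single bond. N1-C3 rises to a double bond. C5-C9 rises to a double bond. Count the bond lines among these four atoms, and you find five on each side of the arrow. No new bond forms between atoms that were apart, and the chain runs C3, N1, C9, C5.

What sits on the reacting atoms? C3 bears a formyl group and one hydrogen, and it is the drawn stereocentre of the reactant. C5 is a methylene carbon with two hydrogens, and it stays a methylene end in the product. C9 bears a phenyl group. N1 bears no substituent at all. The formyl group stays on C3 and the phenyl group stays on C9 from one side of the arrow to the other.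

So where on the path does the saddle point of this step lie, and where does that place it among steps of its kind?

A bond's progress is the share made of its change in Wiberg bond order from end to end of the path; the energies, electronic, in the gas phase, at B3LYP-D3(BJ)/def2-SVP, count from the minimum at the reactant end of the path. The barrier comes to 31.1 kcal/mol, the reaction energy to -4.8 kcal/mol. The saddle point has C5-C3 at 2.11 Å (bond order 0.56). There the breaking bond has come 45% of its way; in its class, 284 steps computed alike, the median is 46% and eight of ten lie between 44% and 50%: this step lies at the lower edge of that span, within a point of its end. These steps split at their median reaction energy, -6.2 kcal/mol: the more downhill half has its saddle points at a median of 45%, the other half at 47%: in this class the bonds have come less far at the saddle points of the more downhill steps; this step is of the less downhill half. Its class beside two others computed alike, in the order of their median reaction energies; each gives that median and the median of how far the bonds have come at the saddle points: 145 steps of the kind a 1,3-dipolar cycloaddition of an azide to an alkyne: -66.6 kcal/mol, 22%; 251 steps of the kind a [2+2] cycloaddition of two ketenes to a 4-alkylidene beta-lactone (the diketene type): -30.8 kcal/mol, 33%; this step's own class, 284 steps: -6.2 kcal/mol, 46%. In this step's class the bonds have come within 4 points of the class's median in eight of ten or more of the steps: so much to allow for on a next step of the class; less far the more downhill that next step is.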